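How far has each new bond come by the transition state of this step, and does one of them carry the motion across it? The reaction is `O=[C:5]=[C:7](Cl)Cl.COC(OC)[C:8]#[CH:2]>>COC(OC)[C:8]1=[CH:2][C:7](Cl)(Cl)[C:5]1=O`.

The step drawn here, read from left to right, is a [2+2] cycloaddition of a ketene with an alkyne to a cyclobutenone.

Partner A is `O=[C:5]=[C:7](Cl)Cl`, which bears C5 and C7, and partner B is `[CH:2]#[C:8]C(OC)OC`, which bears C2 and C8.

Start from the drawing. In partner A, C5 carries the oxygen through a double bond, and C7, doubly bonded to C5, carries two chlorine atoms. In partner B, C2 and C8 are joined by a triple bond; C2 bears a hydrogen, and C8 bears a carbon with two methoxy groups. Two bonds form, C7-C2 and C5-C8. The double bond C7-C5 is single in the product, and the triple bond C8-C2 is double there. The product holds a four-membered ring, with both chlorine atoms on one ring carbon.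

The drawing leaves several matters open. Do C7-C2 and C5-C8 progress evenly? Which partner gives up electrons? What does it cost to bend each molecule into shape, and how high is the climb?

In the optimised saddle point, the calculation places C7-C2 at 2.88 Å and C5-C8 at 1.79 Å at the transition state. The bond orders are of Wiberg's kind, in the IAO basis and the charges are IAO charges, at B3LYP-D3(BJ)/def2-SVP. At the transition state, C5-C8 is further along than C7-C2. In terms of bond order, C7-C2 has covered 12% of the way to its product bond order at the transition state, and C5-C8 has covered 48% of the way to its product bond order. On average the two forming bonds stand at 30% of their change in bond order, and this is an early transition state.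

What motion crosses the saddle point? The structure has a single imaginary frequency of 255i cm-1, and of the stretching of the two forming bonds in the imaginary mode, C5-C8 makes up 99%.

Which way does charge run between the two molecules? Partner B has given up 0.23 e of charge at the transition state, and partner A has taken up 0.23 e of charge at the transition state.

What does the bending cost, set against the interaction of the bent partners? The level is ωB97M-V/def2-TZVP//B3LYP-D3(BJ)/def2-SVP in the gas phase, the energies are given in free energy (low modes after Grimme, 1 atm) and a barrier is counted from the separated molecules, unless something else is named. In the calculation, the 23.3 kcal/mol of electronic energy to distort partner A, the 6.0 kcal/mol of electronic energy to distort partner B and the electronic interaction energy of -17.8 kcal/mol between them add up to the barrier of 11.5 kcal/mol in electronic energy above the separated molecules at B3LYP-D3(BJ)/def2-SVP in the gas phase.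

How high is the step in free energy? The calculation gives a 31.6 kcal/mol barrier at ωB97M-V/def2-TZVP//B3LYP-D3(BJ)/def2-SVP in the gas phase, in free energy (low modes after Grimme, 1 atm), above the separated molecules. And where does the step end? It closes with a -38.6 kcal/mol reaction energy at ωB97M-V/def2-TZVP//B3LYP-D3(BJ)/def2-SVP in the gas phase, in free energy (low modes after Grimme, 1 atm), between the separate, relaxed molecules of the two sides.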